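Read as drawn, `C=C/[CH:1]=[N+:9](/C)[CH2-:3].C[C:4]#[C:2]C(F)(F)F>>C=C[C@H:1]1[N:9](C)[CH2:3][C:4](C)=[C:2]1C(F)(F)F` puts a vinyl group on C1, a methyl group on N9, two hydrogens on C3, a methyl group on C4 and a trifluoromethyl group on C2. The step drawn here, read from left to right, is a 1,3-dipolar cycloaddition of an azomethine ylide to an alkyne.

What are the two molecules on the left? In `C=C/[CH:1]=[N+:9](\[CH2-:3])C`, the azomethine ylide, C1 bears one hydrogen and is joined to N9 by a double bond; N9 carries the positive formal charge, and C3, single-bonded to N9, carries the negative one. In `C[C:4]#[C:2]C(F)(F)F`, the alkyne, a triple bond joins C2 to C4, and neither atom bears a hydrogen.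

What stands on the right? `C=C[C@@H:1]1[C:2](C(F)(F)F)=[C:4](C)[CH2:3][N:9]1C` is a single neutral molecule built on a five-membered ring, in the order C1, N9, C3, C4, C2. C1 has four different neighbours there and is drawn with one defined configuration.

Which bonds are new, and which are gone? C1-C2 forms, joining the ylide carbon with the vinyl group to the alkyne carbon with the trifluoromethyl group. C3-C4 forms, joining the methylene end to the alkyne carbon with the methyl group. C1-N9 drops to a single bond. The triple bond is gone, and C2-C4 is the one double bond of the drawn ring.

Only the level of the energy changes: the geometries are those of B3LYP-D3(BJ)/def2-SVP; all energies are electronic energies in the gas phase; a reaction energy is the difference between the separate, relaxed molecules of the two sides. At B3LYP-D3(BJ)/def2-SVP this step's reaction energy is -81.1 kcal/mol; at B3LYP-D3(BJ)/def2-TZVP it is -72.4 kcal/mol, a shift of +8.7 kcal/mol. Over 482 counted steps of this class, shifts run from +5.8 kcal/mol to +8.2 kcal/mol in eight cases of ten, with a median of +7.2 kcal/mol; among those counted, this step lies over that span. Given a further step of the class, its reaction energy at B3LYP-D3(BJ)/def2-SVP plus 7.2 kcal/mol stands for the one at B3LYP-D3(BJ)/def2-TZVP, allowing 1.4 kcal/mol (how far the span above reaches from its median); the margin tells how well the one level can stand in for the other in this class, not how accurate either is. This step by the rule: -81.1 kcal/mol plus 7.2 kcal/mol comes to -73.9 kcal/mol, where B3LYP-D3(BJ)/def2-TZVP gives -72.4 kcal/mol; the difference, 1.5 kcal/mol, is outside the margin. This step's reaction energy is better taken from ωB97M-V/def2-TZVP, which on the same geometries gives -86.1 kcal/mol.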